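`C[Si:5](C)(C)[C@@H:8]1[CH:3]=[CH:6][CH:4]=[C:1]1c1ccco1>>C[Si:5](C)(C)[C:1]1(c2ccco2)[CH:8]=[CH:3][CH:6]=[CH:4]1`

`C[Si:5](C)(C)[C@@H:8]1[CH:3]=[CH:6][CH:4]=[C:1]1F>>C[Si:5](C)(C)[C:1]1(F)[CH:8]=[CH:3][CH:6]=[CH:4]1`

Read from left to right, both reactions drawn here are of one class: each is a [1,5]-sigmatropic shift of a silyl group around a cyclopentadiene ring.

The single change between the two reactions lies on C1: the 2-furyl member carries there a furan ring, joined through the carbon next to its oxygen, and the fluoro member carries a fluorine atom. Each reactant is a cyclopentadiene, a ring of five carbon atoms with a trimethylsilyl group on its one saturated ring carbon. That carbon is C8, which also bears a hydrogen and is bonded directly to C1 within the ring. The double bonds of the reactants are drawn at C1-C4 and C3-C6. In both members, Si5-C1 forms and Si5-C8 breaks. The silyl group thus ends on the ring neighbour of the carbon where it began, and the varied group stands on C1, an atom that gains a bond. Around the ring, C8-C3 rises to a double bond, C4-C6 rises to a double bond, C1-C4 drops to a single bond and C6-C3 drops to a single bond. Each product is again a cyclopentadiene, now with C1 as its saturated ring carbon. That carbon bears the trimethylsilyl group and, according to the member, the 2-furyl group or the fluorine atom, while C8 keeps its hydrogen.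

Each structure is the one optimised in the gas phase, with the solvent model added by a single-point calculation; which barrier is the lower is said only for gaps over 1.0 kcal/mol; the numbers compared are electronic energies at B3LYP-D3(BJ)/def2-SVP; both members' barriers are counted from the reactant at its lowest located minimum. In the gas phase one finds a barrier of 17.4 kcal/mol for the 2-furyl member and of 20.2 kcal/mol for the fluoro member; the 2-furyl member's is the lower by 2.8 kcal/mol. The 2-furyl member comes to a barrier of 17.4 kcal/mol in a conductor-like polarizable continuum model of acetonitrile, the fluoro member to one of 19.9 kcal/mol; the 2-furyl member's is the lower by 2.5 kcal/mol. From the gas phase to the conductor-like model of acetonitrile the 2-furyl member's barrier moves by 0.0 kcal/mol and the fluoro member's by -0.3 kcal/mol; taken as the fluoro member's barrier less the 2-furyl member's, the gap is +2.8 kcal/mol in the gas phase and +2.5 kcal/mol in the conductor-like model of acetonitrile, a move of 0.3 kcal/mol. With 132 pairs of 107 reactions of this class counted, a gap moves by 0.2 kcal/mol in the median where a barrier moves by 0.1 kcal/mol (sizes alone), and by 0.5 kcal/mol or less in eight pairs of ten; of the 98 pairs whose gap is called in the gas phase, the order in the conductor-like model of acetonitrile is the same in 95, the reverse in none and too close to call in 3; this pair is among those counted. Turning to a further pair of the class, carry the gap over from the gas phase to the conductor-like model of acetonitrile unchanged and allow 0.5 kcal/mol, which covers eight cases of ten; a single barrier moves no further here than a gap: 0.1 kcal/mol in the median against 0.2 kcal/mol; how true the continuum model is lies outside these numbers. This pair's own move of the gap, 0.3 kcal/mol, lies within the 0.5 kcal/mol that covers eight cases of ten; the pair's order holds: the 2-furyl member has the lower barrier in the gas phase and in the conductor-like model of acetonitrile.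

How often such an estimate holds was counted on some computed cases of the class; for further cases it may hold less often.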